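`C1[C@@H]2N=[CH:5][O:1][CH2:8][C@H]12`

Start with what sits at the reacting atoms in the drawing, where C5 and C8 both hold O1: `C1[C@@H]2N=[CH:5][O:1][CH2:8][C@H]12>>C1[C@H](N=[CH2:5])[C@@H]1[CH:8]=[O:1]`. The bonds that change in this step: a carbon-hydrogen bond forms, a carbon-hydrogen bond breaks, a carbon-oxygen bond breaks and a carbon-oxygen single bond becomes a double bond; the members of its class, steps that start from one molecule, drawn from two public data sets and recomputed here, share this pattern. The class takes in which changing bonds share an atom and leaves out all else in a structure; in size the members go up to 9 non-hydrogen atoms.

The reactant is a neutral bicycle: a six-membered ring of O1, C5, the nitrogen, two cyclopropane carbons and C8, fused to the cyclopropane along the bond between those two carbons. C5 bears one hydrogen, a double bond to the nitrogen and a single bond to O1. C8 is a methylene carbon: it bears H8, a second hydrogen, O1 and one of the cyclopropane carbons. The nitrogen stands on the other fusion carbon. H8 is the hydrogen to watch: C8-H8 breaks and C5-H8 forms. O1-C5 breaks as well, and C8-O1 rises to a double bond. At the saddle point the reacting atoms C5, H8, C8 and O1 form a ring of four atoms. The product has lost the six-membered ring and is a cyclopropane with two groups on neighbouring carbons: an aldehyde, with C8 now bearing one hydrogen and a double bond to O1, and a nitrogen double-bonded to C5, now a methylene end bearing the former H8 and its original hydrogen.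

The geometries come from B3LYP-D3(BJ)/def2-SVP; the barriers, electronic energies in the gas phase, count from the minimum at the reactant end of the path. This step's barrier is 92.0 kcal/mol at M06-2X/def2-TZVP and 89.4 kcal/mol at ωB97M-V/def2-TZVP: it moves by -2.6 kcal/mol. The 64 steps of its class computed alike show -2.3 kcal/mol in the median for that change, eight of ten between -2.9 kcal/mol and -1.5 kcal/mol: this step lies inside that span. The rule to carry over to a next step of this class computed alike: barrier at M06-2X/def2-TZVP plus the class's median gives the barrier at ωB97M-V/def2-TZVP, within 0.8 kcal/mol for eight of ten or more of the steps counted. Taken as it is, this step's barrier at M06-2X/def2-TZVP misses the one at ωB97M-V/def2-TZVP by 2.6 kcal/mol; adding the median gives 89.7 kcal/mol and leaves 0.3 kcal/mol: within the allowance. This step is one of the 64 steps counted.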